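The structures of the step, `CC(=O)c1cc[c:1]([N:3]=[N+:7]=[N-:4])[n:5]c1>>CC(=O)c1cc[c:1]2[n:3][n:7][n:4][n:5]2c1`, put an azide group on C1, the ring carbon bonded to the ring nitrogen N5, and an acetyl group on the ring carbon para to C1. One unsubstituted ring carbon separates the acetyl-bearing carbon from N5, and a further two unsubstituted ring carbons separate it from C1. The acetyl group carries no label, and no bond at it changes. The azide group is a chain of three nitrogens: N3 stands on C1, N7 stands in the middle, and N4 stands at the end. As drawn, N3 is doubly bonded to N7, N7 bears a formal positive charge and N4 bears a formal negative charge. N4 has a single neighbour, N7. N5 has two neighbours, C1 and an unsubstituted ring carbon, and carries no substituent. The two ends of the path N4, N7, N3, C1, N5 are nitrogens that stand unbonded in the reactant, with C1 joining the azide chain to the ring. In the product, N4 is bonded to N5, so these five atoms make up a five-membered ring of four nitrogens and one carbon. That new ring shares C1 and N5 with the six-membered ring, which keeps all six of its atoms, and the product is a fused bicycle. N5 then has three neighbours: C1, N4 and the unsubstituted ring carbon. N5-N4 is the one bond that forms, no bond breaks as drawn, and the product as drawn bears no formal charge.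

Energies are electronic, at B3LYP-D3(BJ)/def2-SVP; the barrier is counted from the minimum at the reactant end of the path; each number in a solvent rests on single points at the gas-phase geometries and is set against the gas phase; 0.5 kcal/mol or less counts as about the same. The calculation gives the ring closure a barrier of 20.7 kcal/mol in the gas phase. In acetonitrile the conductor-like model lowers the barrier by 1.3 kcal/mol and SMD lowers it by 2.2 kcal/mol. In toluene the conductor-like model lowers the barrier by 0.6 kcal/mol and SMD lowers it by 1.3 kcal/mol. In the conductor-like model the barrier comes out 0.7 kcal/mol lower in acetonitrile than in toluene. Charges are IAO charges. The labelled atoms are C1, the ring carbon that bears the azide group, N3, N7 and N4, the three azide nitrogens, and N5, the ring nitrogen; at them N5-N4 forms, and C1-N3 and N7-N4 change in bond order. At the transition state the labelled atoms bear 0.38 e less charge, signs aside, than at the reactant end of the path. In every 100 steps computed alike whose labelled atoms bear over 0.10 e less charge, signs aside, at the transition state, acetonitrile in the conductor-like model lowers the barrier in 31, raises it in 34 and leaves it about the same in 35: this step belongs to the 31 with the lower barrier; in SMD acetonitrile lowers this step's barrier.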